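`COc1ccc([N+:7]([BH3-:6])=[CH2:5])cc1`

N7 carries a para-methoxyphenyl ring, and the same nitrogen is joined to boron B6 by a single bond and to the methylene carbon C5 by a double bond. B6 bears three hydrogens, H6 among them, and C5 bears two. The drawing puts a formal plus charge on N7 and a formal minus charge on B6. The labelled step is `COc1ccc([N+:7]([BH3-:6])=[CH2:5])cc1>>COc1ccc([N:7]([BH2:6])[CH3:5])cc1`.

The step drawn here, read from left to right, is a hydride shift from boron to carbon in the Lewis adduct of a borane and an imine. The step starts from the Lewis adduct of the borane and the imine, and the B-N bond stays; the saddle point and the path are computed here for that adduct alone, in the gas phase.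

B6 and C5 both sit on N7, so H6 passes between two atoms that share one neighbour. The B6-H6 bond breaks and the H6-C5 bond forms, which gives C5 a third hydrogen. C5-N7 drops to a single bond. The product is `[BH2:6][N:7]([CH3:5])c1ccc(OC)cc1`: its new bond is H6-C5, C5 is a methyl carbon on N7, B6 bears two hydrogens, and the formal charges on N7 and B6 are gone.

The geometries come from B3LYP-D3(BJ)/def2-SVP; the barriers, electronic energies in the gas phase, count from the reactant at its lowest located minimum. From B3LYP/def2-SVP to B3LYP-D3(BJ)/def2-SVP this step's barrier goes from 27.7 kcal/mol to 28.0 kcal/mol: by +0.3 kcal/mol. Among the 108 steps of its class computed alike the median move is 0.0 kcal/mol; between -0.5 kcal/mol and +0.6 kcal/mol lie eight of ten: this step lies inside that span. The class's median move is small, 0.0 kcal/mol, so it is the allowance that counts; take the barrier at B3LYP/def2-SVP of a next step computed alike and add the median of its class; the barrier at B3LYP-D3(BJ)/def2-SVP should lie within 0.6 kcal/mol of that: of the steps counted, eight of ten or more bear that out. If nothing is added, this step's barrier at B3LYP/def2-SVP is 0.3 kcal/mol off the one at B3LYP-D3(BJ)/def2-SVP; the median puts the sum at 27.7 kcal/mol, a distance of 0.3 kcal/mol: within the allowance. This step belongs to the 108 steps counted.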